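On the board we have `C[S@@:5]([CH2:1][C:9](c1ccncc1)=[CH2:6])=[O:7]>>C[S:5][O:7][CH2:6][C:9](c1ccncc1)=[CH2:1]`.

Looking at these two structures, one would think first of a neutral, unstrained allyl sulfoxide that should shift in a single pericyclic motion.

Let us read the drawing slowly before we go on with that thought. On the left S5 carries O7, a methyl group and C1. C1 is joined to C9, C9 bears the pyridine ring, and C9 is double-bonded to C6. On the right O7 stands between S5 and C6, S5 keeps its methyl group, and C1 has become the methylene end of the double bond. C6-O7 forms and C1-S5 breaks, while C6-C9 drops to a single bond, C9-C1 rises to a double bond and S5-O7 drops to a single bond. The pyridine ring and the methyl group on sulfur stay where they are. The atoms C1, C9, C6, O7 and S5 are the reacting atoms, and at the transition state they form a ring of five atoms.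

The step drawn here, read from left to right, is a [2,3]-sigmatropic rearrangement of an allylic sulfoxide or selenoxide (the Mislow-Evans type).

We go back now to the reasoning from the structures alone. The forecaster reasoned that a shift of this kind should have its typical intrinsic barrier. It thought the pyridine ring on C9 might ease the departure of C1 somewhat. It expected that ring to leave the barrier close to the typical value. The forecaster argued that the product should be a weaker, higher-energy arrangement than the polarised sulfoxide. It concluded that the step should be uphill in electronic energy, and that the transition state should resemble the product. The forecaster expected a late transition state. For the bond lengths it expected C6-O7 to be fairly advanced at the saddle point. It expected C1-S5 to be stretched well beyond a normal single bond and still within bonding range.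

Now we open the calculation and walk along the path. The path has a single stage.

We take the oxygen end of the ring. The calculation places the finished bond at a C6-O7 distance of 1.44 Å at the product end of the path, and the saddle point comes with a C6-O7 distance of 2.05 Å at the transition state. The forecast of 2.05 Å for C6-O7 came out exactly right, which counts as a hit.

Next we move to the sulfur end. The reacting bond begins the path at a C1-S5 distance of 1.89 Å at the reactant end of the path, and the saddle point carries a C1-S5 distance of 2.44 Å at the transition state. The forecast of 2.40 Å for C1-S5 came out 0.04 Å too short, which counts as a hit.

With the geometry on the board we can talk about energy. The level is ωB97M-V/def2-TZVP//B3LYP-D3(BJ)/def2-SVP in the gas phase and the energies are given in electronic energy, unless something else is named; a barrier is counted from the reactant at its lowest located minimum. Let us mark the two ends of the step. Between them stands a 0.4 kcal/mol reaction energy in electronic energy between the separate, relaxed molecules of the two sides at ωB97M-V/def2-TZVP//B3LYP-D3(BJ)/def2-SVP in the gas phase. And how high is the pass between those ends? The calculation gives the pass as a barrier of 24.3 kcal/mol in electronic energy above the reactant at its lowest located minimum at ωB97M-V/def2-TZVP//B3LYP-D3(BJ)/def2-SVP in the gas phase. The blind forecast of 24.0 kcal/mol for the barrier in electronic energy above the reactant at its lowest located minimum at ωB97M-V/def2-TZVP//B3LYP-D3(BJ)/def2-SVP in the gas phase came out 0.3 kcal/mol too low, which counts as a hit.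

Now we leave distances and energies and look at the bonding at the saddle point. The bond orders are of Wiberg's kind, in the IAO basis and the charges are IAO charges, at B3LYP-D3(BJ)/def2-SVP. The two drawn bonds carry a bond order of 0.37 for C6-O7 at the transition state and a bond order of 0.39 for C1-S5. Along the carbon chain we read a bond order of 1.40 for C9-C1 and a bond order of 1.43 for C6-C9. The sulfur-oxygen link shows a bond order of 1.16 for S5-O7.

We look at the charges on the two atoms of that link, each beside its value in the reactant. S5 has a charge of 1.03 e on S5 at the reactant end of the path and a charge of 0.68 e on S5 at the transition state. O7 has a charge of -0.86 e on O7 at the reactant end of the path and a charge of -0.69 e on O7 at the transition state.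

Where, then, does the saddle point stand on the way from one side to the other? C6-O7 stands at 37% of its change in bond order, and C1-S5 stands at 52% of its change in bond order. The two forming and breaking bonds have made 45% of their change in bond order on average. The blind forecast that the transition state would be late does not hold: this is a central transition state.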